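`CCOC(=O)/[CH:4]=[CH:5]/[O:9][CH2:8][C:7]#[CH:2]>>CCOC(=O)[C@H:4]([CH:2]=[C:7]=[CH2:8])[CH:5]=[O:9]`

`Cl/[CH:4]=[CH:5]/[O:9][CH2:8][C:7]#[CH:2]>>Cl[C@H:4]([CH:2]=[C:7]=[CH2:8])[CH:5]=[O:9]`

One class holds both reactions shown: taken from left to right as drawn, either one is a propargyl Claisen-type [3,3]-sigmatropic rearrangement to an allene.

One group is changed between the two structures: an ethoxycarbonyl group in the ethoxycarbonyl member, a chlorine atom in the chloro member. Each left-hand side is an enol ether of propargyl alcohol: C4 and C5 are joined by a double bond, C5 bears O9, O9 is linked to the methylene carbon C8, and C8 bears the alkyne carbons C7 and C2. Each right-hand side holds an aldehyde and an allene on one carbon: C4 carries a hydrogen, the changed group, the aldehyde carbon C5 and the allene end C2. The bond changes are the same in both reactions. C4-C2 forms, and O9-C8 breaks. C5-O9 rises to a double bond, the aldehyde carbonyl, and C4-C5 drops to a single bond. C8-C7 rises to a double bond, and C7-C2 goes from triple to double, which gives the allene chain of C2, C7 and C8. The changed group sits directly on C4, an atom whose bonds change, on the left-hand side and on the right-hand side alike.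

The structures of reactants and products were optimised once, at B3LYP-D3(BJ)/def2-SVP, and both levels use them; which member has the lower, that is the more negative, reaction energy is said only for differences above 1.0 kcal/mol; the reaction energies compared are electronic ones, for the gas phase; both reaction energies are defined alike: the difference between the reactant and the product, each at its lowest located minimum, with the left-hand side subtracted.

At B3LYP-D3(BJ)/def2-SVP the ethoxycarbonyl member shows a reaction energy of -15.9 kcal/mol, the chloro member one of -25.7 kcal/mol: a difference of 9.8 kcal/mol, and the chloro member lies lower.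

The ethoxycarbonyl member's reaction energy at B3LYP-D3(BJ)/def2-TZVP amounts to -16.2 kcal/mol, the chloro member's to -25.3 kcal/mol: a difference of 9.1 kcal/mol, and the chloro member lies lower.

The chloro member's reaction energy less the ethoxycarbonyl member's equals the energy of an exchange on paper, in which the chloro member's reaction runs forwards and the ethoxycarbonyl member's backwards.

Between B3LYP-D3(BJ)/def2-SVP and B3LYP-D3(BJ)/def2-TZVP the shifts in reaction energy are -0.3 kcal/mol for the ethoxycarbonyl member, +0.4 kcal/mol for the chloro member; the difference was -9.8 kcal/mol and becomes -9.1 kcal/mol: a change of 0.7 kcal/mol.

In this class, where 79 pairs of 54 reactions are counted, signs aside, the median is 0.3 kcal/mol for a reaction energy's shift and 0.4 kcal/mol for a difference's change, and 0.9 kcal/mol bounds the change in eight pairs out of ten; a lower member is named at B3LYP-D3(BJ)/def2-SVP in 69 pairs; at B3LYP-D3(BJ)/def2-TZVP that member stays lower in 65, gives way in none, and the call is too close in 4; that count includes this pair.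

In the case of one more pair from this class, the difference at B3LYP-D3(BJ)/def2-SVP serves as the estimate at B3LYP-D3(BJ)/def2-TZVP, to within 0.9 kcal/mol eight times out of ten; the ranking is kept in 65 of 69 ranked pairs; here the difference is no steadier than a single reaction energy, whose median shift is 0.3 kcal/mol against 0.4 kcal/mol; the 0.9 kcal/mol reflects how the differences scatter, not how accurate either level is.

In this pair the difference changes by 0.7 kcal/mol, within the rule's 0.9 kcal/mol; and the chloro member keeps the lower reaction energy from B3LYP-D3(BJ)/def2-SVP to B3LYP-D3(BJ)/def2-TZVP.

How often such an estimate holds was counted on some computed cases of the class; for further cases it may hold less often.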